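A: The forecaster saw the structures, the bonds that change, the level, the medium and what was asked. It saw no number of the calculation. The step as drawn is `C/[CH:2]=[CH:4]/[CH2:1][O:6]/[CH:7]=[CH:9]\c1cccc(Cl)c1>>C[C@H:2]([CH:4]=[CH2:1])[C@H:9](c1cccc(Cl)c1)[CH:7]=[O:6]`.

B: What can be read straight off that drawing?

A: O6 is joined to C1 and to C7. C7 and C9 share a double bond, and C9 carries the chlorophenyl group. At the other end, C2 and C4 share a double bond, C2 carries the methyl group, and C4 is joined to C1. In the product, C9-C2 is the new bond and O6-C1 is lost. C7-O6 rises to a double bond and C9-C7 drops to a single bond. C1-C4 rises to a double bond and C4-C2 drops to a single bond.

A: The step drawn here, read from left to right, is a Claisen-type [3,3]-sigmatropic rearrangement of an allyl vinyl or allyl aryl ether, sulfide or amine.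

B: How did the forecaster reason from there?

A: The forecaster pictured one cyclic transition state with six atoms in its ring. The forecaster thought the aryl group on C9 would conjugate with partial radical or cationic character at that terminus. It expected this to ease the barrier. The forecaster reasoned that the boat path would pay for eclipsing at the aryl-bearing end. The forecaster concluded with a single figure for the barrier from those two effects.

B: And the distances at the saddle point?

A: The forecaster reasoned that a stabilised terminus would favour a dissociative transition state with two-fragment character. It expected the forming bond to stretch beyond the breaking one for that reason.

B: What about the overall look of the transition state?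

A: The forecaster judged bond breaking and bond making to be about equally far along, so it concluded that the transition state would be central.

B: Then on to the calculation. Begin with the bond that breaks.

A: The optimised structures give an O6-C1 distance of 1.43 Å at the reactant end of the path and an O6-C1 distance of 2.16 Å at the transition state. The forecast of 1.98 Å for O6-C1 proved 0.18 Å too short.

B: Now the new bond.

A: The computed path has a C9-C2 distance of 1.56 Å at the product end of the path and a C9-C2 distance of 2.58 Å at the transition state. The forecast of 2.40 Å for C9-C2 proved 0.18 Å too short.

B: How high is the step? Name the terms of the count as well.

A: Unless something else is named, an energy here is an electronic energy at ωB97M-V/def2-TZVP on geometries from B3LYP-D3(BJ)/def2-SVP in the gas phase and a barrier is counted from the reactant at its lowest located minimum. The transition state computed for this step is a boat.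

B: Does a continuum medium move anything?

A: At B3LYP-D3(BJ)/def2-SVP, in electronic energy, a conductor-like polarizable continuum model of acetonitrile in place of the gas phase lowers the barrier, counted from the reactant at its lowest located minimum, by 1.1 kcal/mol. With the other model of the same solvent, at B3LYP-D3(BJ)/def2-SVP, in electronic energy, the SMD (solvation model based on density) continuum model of acetonitrile in place of the gas phase moves the barrier, counted from the reactant at its lowest located minimum, by 0.1 kcal/mol: the two values count as about the same.

B: What separates the two ends of the path?

A: The step comes out with a -14.1 kcal/mol reaction energy at ωB97M-V/def2-TZVP//B3LYP-D3(BJ)/def2-SVP in the gas phase, in electronic energy, between the reactant and the product, each at its lowest located minimum.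

B: And the climb, level by level?

A: Keeping the structures of the saddle point and of the minima on both sides as B3LYP-D3(BJ)/def2-SVP gave them, the barrier in electronic energy above the reactant at its lowest located minimum in the gas phase is 26.5 kcal/mol at B3LYP-D3(BJ)/def2-SVP, 24.7 kcal/mol at B3LYP-D3(BJ)/6-31G(d), 30.9 kcal/mol at PBE0-D3(BJ)/def2-SVP, 29.9 kcal/mol at PBE0-D3(BJ)/def2-TZVP and 33.9 kcal/mol at ωB97M-V/def2-TZVP. The blind forecast of 33.0 kcal/mol for the barrier in electronic energy above the reactant at its lowest located minimum at ωB97M-V/def2-TZVP//B3LYP-D3(BJ)/def2-SVP in the gas phase proved 0.9 kcal/mol too low, which counts as a hit.

B: What happens to the atoms of the breaking bond at the saddle point?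

A: By bond order is meant the Wiberg bond order in the IAO basis, by charge the IAO charge, at B3LYP-D3(BJ)/def2-SVP. The oxygen shows a charge of -0.33 e on O6 at the reactant end of the path and a charge of -0.45 e on O6 at the transition state. The carbon at the other end of that bond shows a charge of -0.04 e on C1 at the reactant end of the path and a charge of -0.14 e on C1 at the transition state.

B: And the bonds of the ring?

A: The two drawn as forming and breaking stand at C9-C2 with a bond order of 0.22 and O6-C1 with a bond order of 0.27. On the oxygen side the calculation has C7-O6 with a bond order of 1.49 and C9-C7 with a bond order of 1.40. On the allyl side it has C1-C4 with a bond order of 1.48 and C4-C2 with a bond order of 1.49.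

B: How far has each of the two main bonds come?

A: O6-C1 has made 71% of its change in bond order, and C9-C2 has made 23% of its change in bond order. Bond breaking is thus ahead of bond making, against the forecaster's guess that the two would be about equally far along. The path runs in one stage, and along the path C9-C2 lags behind O6-C1.

B: And the two as a pair?

A: The two forming and breaking bonds have made 47% of their change in bond order on average at the transition state. The blind forecast that the transition state would be central holds: the transition state is central.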